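In the step `C1C[N+:7]([O-:1])=[CH:2]C1.C[C:6](C)=[N:8]C(F)(F)F>>C[C:6]1(C)[C@@H:2]2CCC[N:7]2[O:1][N:8]1C(F)(F)F`, C6 carries two methyl groups and N8 carries a trifluoromethyl group, while C2 carries one hydrogen and belongs to a five-membered ring that also holds N7, the nitrogen that bears O1. Of the two molecules, partner A is `[O-:1][N+:7]1=[CH:2]CCC1`, which bears O1, C2 and N7, and partner B is `C[C:6](C)=[N:8]C(F)(F)F`, which bears C6 and N8. The step drawn here, read from left to right, is a 1,3-dipolar cycloaddition of a nitrone to an imine. This way round is one of two ways in which these two partners could add; calculation alone does not settle which way such partners take in an experiment.

Two bonds form, C2-C6 and O1-N8, and they join the two partners, so a new five-membered ring closes through C2, C6, N8, O1 and N7. In the same step C2-N7 drops to a single bond, and C6-N8 drops to a single bond. How long are the two new bonds at the transition state? Which of them has come further there? Which partner gives up electrons, and what does it cost to bend each one into shape?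

The transition state is exo, and its reacting atoms form a ring of five atoms. Its optimised structure has lengths of 1.73 Å for C2-C6 and 2.06 Å for O1-N8 at the transition state. The product end of the path has a C2-C6 distance of 1.58 Å at the product end of the path and an O1-N8 distance of 1.37 Å. The charges are IAO charges and the bond orders are of Wiberg's kind, in the IAO basis, at B3LYP-D3(BJ)/def2-SVP. The bond order of C2-C6 at the transition state, 0.73, is larger than that of O1-N8, 0.40. Measured against the product, C2-C6 has covered 77% of the way to its product bond order at the transition state, and O1-N8 has covered 39% of the way to its product bond order. At the transition state, O1-N8 is less advanced than C2-C6. Where does this point lie between reactant and product? On average the two forming bonds stand at 58% of their change in bond order at the transition state, and this is a central transition state. The bonds already present in the partners come there to a C2-N7 bond order of 1.08 at the transition state, a C6-N8 bond order of 1.19 and an O1-N7 bond order of 1.36.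

For the electrons, partner A has given up 0.21 e of charge at the transition state, and partner B has taken up 0.21 e of charge at the transition state. On partner A, O1 shows a charge of -0.48 e on O1 at the reactant end of the path and then a charge of -0.27 e on O1 at the transition state. On partner B, C6 shows a charge of 0.23 e on C6 at the reactant end of the path and then a charge of 0.13 e on C6 at the transition state.

How high does the step climb? For the energies, unless the sentence names something else, read every energy as electronic energy with zero-point energy at ωB97M-V/def2-TZVP on geometries from B3LYP-D3(BJ)/def2-SVP in the gas phase and every barrier as measured from the complex of the two partners. The calculation gives a 28.5 kcal/mol barrier above the complex of the two partners, in electronic energy with zero-point energy at ωB97M-V/def2-TZVP//B3LYP-D3(BJ)/def2-SVP in the gas phase. The bending of each partner comes next. The electronic distortion energy of partner B at B3LYP-D3(BJ)/def2-SVP in the gas phase, 31.9 kcal/mol, is larger than that of partner A, 27.7 kcal/mol. Against these costs stands the attraction of the two bent partners: the 27.7 kcal/mol of electronic energy to distort partner A, the 31.9 kcal/mol of electronic energy to distort partner B and the electronic interaction energy of -41.9 kcal/mol between them add up to the barrier of 17.7 kcal/mol in electronic energy above the separated molecules at B3LYP-D3(BJ)/def2-SVP in the gas phase. Where does the step end? The path closes with a reaction energy that comes to 13.0 kcal/mol between the minima at the two ends of the path, in electronic energy with zero-point energy at ωB97M-V/def2-TZVP//B3LYP-D3(BJ)/def2-SVP in the gas phase.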